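On `CS/[CH:1]=[CH:8]/[C:7](C)=[CH2:9]`, a methylthio group sits on C1, a hydrogen on its neighbour C8, and a methyl group on C7, next to the methylene end C9. On `N#C[C:2]#[CH:3]`, a cyano group sits on C2, and C3 carries a hydrogen. The reaction as drawn is `CS/[CH:1]=[CH:8]/[C:7](C)=[CH2:9].N#C[C:2]#[CH:3]>>CS[C@H:1]1[CH:8]=[C:7](C)[CH2:9][C:2](C#N)=[CH:3]1`. The step drawn here, read from left to right, is a Diels-Alder reaction with an alkyne as the dienophile.

The diene offers its two ends, C1 and C9, and the alkyne offers C2 and C3. Two new carbon-carbon bonds form: C9-C2 joins the methylene end to the carbon that bears the cyano group, and C1-C3 joins the carbon that bears the methylthio group to the alkyne carbon that bears the hydrogen. In the same step, C8-C1 drops to a single bond, C9-C7 drops to a single bond, C7-C8 rises to a double bond, and C2-C3 drops from a triple to a double bond. At the saddle point the reacting atoms C1, C8, C7, C9, C2 and C3 form a ring of six atoms. The carbon-sulfur bonds and the triple bond of the cyano group are drawn alike on both sides of the arrow.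

New in the product is a six-membered carbocycle in which C3 stands between C1 and C2. C1 now bears the methylthio group and a hydrogen and is a stereocentre, drawn as one enantiomer, and C9 is a ring methylene.

Barriers from the separated molecules, in electronic energy, in the gas phase, on geometries optimised at B3LYP-D3(BJ)/def2-SVP. This step's barrier is 12.8 kcal/mol at B3LYP-D3(BJ)/def2-SVP and 15.3 kcal/mol at B3LYP-D3(BJ)/def2-TZVP: it moves by +2.5 kcal/mol. Over 78 steps of the class, computed alike, that change has a median of +2.5 kcal/mol; its middle eight tenths run from +1.6 kcal/mol to +3.1 kcal/mol: this step lies inside that span. The barrier at B3LYP-D3(BJ)/def2-SVP with the class's median added came within 0.9 kcal/mol of the barrier at B3LYP-D3(BJ)/def2-TZVP in eight of ten or more of these steps: allow for as much on a next step of the class. On this step itself 12.8 kcal/mol with the median added gives 15.3 kcal/mol, 0.0 kcal/mol from the 15.3 kcal/mol at B3LYP-D3(BJ)/def2-TZVP: within that allowance; taken as it is, the barrier at B3LYP-D3(BJ)/def2-SVP misses that at B3LYP-D3(BJ)/def2-TZVP by 2.5 kcal/mol; this step is itself among the 78 steps counted.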